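The drawing holds two formyl groups, each on a nitrogen: `NN[CH:1]=[O:9].O=[CH:6][NH2:4]>>NN[CH2:1][OH:9].O=[C:6]=[NH:4]`. A carbon-hydrogen bond forms, a hydrogen-oxygen bond forms, a carbon-hydrogen bond breaks, a hydrogen-nitrogen bond breaks, a carbon-nitrogen single bond becomes a double bond and a carbon-oxygen double bond becomes a single bond: this pattern the step shares with the other members of its class, steps that start from two molecules, all from a public data set, all recomputed alike. The class takes in which changing bonds share an atom and leaves out all else in a structure; in size the members go up to 9 non-hydrogen atoms. One molecule is formic hydrazide, `NN[CH:1]=[O:9]`: C1 bears a hydrogen of its own, a double bond to O9 and the inner nitrogen of the hydrazine unit, whose outer nitrogen ends the chain as an amino group. The other molecule is formamide, `[NH2:4][CH:6]=O`: C6 bears a double-bonded oxygen, H6 and N4, and N4 bears H4 and one further hydrogen. Both hydrogens that change partners come from formamide. C6-H6 breaks and C1-H6 forms, which carries H6 from carbon to carbon; N4-H4 breaks and O9-H4 forms, which carries H4 from nitrogen to oxygen. C1-O9 drops to a single bond and N4-C6 rises to a double bond. At the saddle point the reacting atoms C1, O9, H4, N4, C6 and H6 form a ring of six atoms. New in the alcohol `NNCO` is a carbon bearing two hydrogens and a hydroxyl group, and new in isocyanic acid, `[NH:4]=[C:6]=O`, is a C6 with double bonds to both of its neighbours. Barriers from the separated molecules, in electronic energy, in the gas phase, on geometries optimised at B3LYP-D3(BJ)/def2-SVP. From B3LYP/def2-SVP to B3LYP-D3(BJ)/def2-SVP this step's barrier goes from 45.6 kcal/mol to 42.0 kcal/mol: by -3.6 kcal/mol. Eight of ten of the 47 steps of its class computed alike show a move between -6.1 kcal/mol and -3.6 kcal/mol, with a median of -4.5 kcal/mol: this step lies at the upper edge of that span. The barrier at B3LYP/def2-SVP with the class's median added came within 1.6 kcal/mol of the barrier at B3LYP-D3(BJ)/def2-SVP in eight of ten or more of these steps: allow for as much on a next step of the class. This step itself: 45.6 kcal/mol at B3LYP/def2-SVP against 42.0 kcal/mol at B3LYP-D3(BJ)/def2-SVP, 3.6 kcal/mol apart; with the median added 41.1 kcal/mol, 0.9 kcal/mol apart: within the allowance. This step is one of the 47 steps counted.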